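Note to self, reading this one off the drawings. On the left stands `[BH3-:8][NH3+:7]`: B8 and N7 are bonded to each other, B8 carries three hydrogens, H8 among them, and N7 carries three hydrogens, H7 among them. Its partner is `CC(C)[CH:3]=[O:6]`: C3 is an aldehyde carbon, double-bonded to O6, and it carries one hydrogen and an isopropyl group. Nothing else sits on O6. On the right stand `[BH2:8][NH2:7]` and `CC(C)[CH2:3][OH:6]`. B8 and N7 are still bonded there, each with two hydrogens; C3 carries the former H8 and O6 carries the former H7.

Tracing the labels across the arrow: B8-H8 breaks, H7-N7 breaks, H8-C3 forms, H7-O6 forms, and C3-O6 drops to a single bond. B8-N7 is drawn single on both sides of the arrow. The two travelling hydrogens start on neighbouring atoms, B8 and N7, and end on neighbouring atoms, C3 and O6. All the other hydrogens stay where they are drawn, and no bond inside the isopropyl group changes.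

As drawn, from left to right, this step is a transfer of two hydrogens from an amine borane to a carbonyl group.

For the bonds, the charges are IAO charges and the bond orders are of Wiberg's kind, in the IAO basis. So here is what I want from the path. Where does the transition state lie? How far has each of the four bonds to hydrogen come there? Where does each of them reach the midpoint of its change? Does the path run in one stage or in more?

One convention for everything below: energies are given in electronic energy at B3LYP-D3(BJ)/def2-SVP in the gas phase, unless something else is named, and a barrier is counted from the complex of the two partners.

Going along the path from the reactant end, the landmark is the saddle point. The transition state comes at 42% of the stretch of the path in which the bonds change, and judged by how far the bond changes have come, the transition state is early. The climb to that saddle point comes out as a barrier of 10.3 kcal/mol in electronic energy above the complex of the two partners at B3LYP-D3(BJ)/def2-SVP in the gas phase. Beside that I note a barrier of 13.6 kcal/mol in electronic energy above the complex of the two partners at ωB97M-V/def2-TZVP//B3LYP-D3(BJ)/def2-SVP in the gas phase.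

At the saddle point the two hydrogens are worth taking one at a time. For H7, on its way from N7 to O6, at the transition state, H7-O6 and H7-N7 are about equally far along. For H8, on its way from B8 to C3, B8-H8 and H8-C3 are about equally far along at the transition state.

Each bond also has its own midpoint on the path, and I want all four written down. On the side of H7, H7-O6 reaches half of its change at 47% of the stretch of the path in which the bonds change and H7-N7 reaches half of its change at 48% of that stretch. On the side of H8, B8-H8 reaches half of its change at 43% of that stretch and H8-C3 reaches half of its change at 44% of that stretch.

Does the path break into stages anywhere? The path has a single stage.

Past the saddle point, the thing to look at is where each hydrogen stands between the atom it came from and the atom it is going to. 51% into the stretch of the path in which the bonds change, the electronic energy at B3LYP-D3(BJ)/def2-SVP in the gas phase stands at 5.6 kcal/mol above the complex of the two partners; H7-O6 is 1.10 Å long (bond order 0.56), H8-C3 is 1.25 Å long (0.62), H7-N7 is 1.38 Å long (0.33), B8-H8 is 1.49 Å long (0.32).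

And what do the same four bonds look like further along the stretch? 99% into that stretch the energy stands at -10.6 kcal/mol; H7-O6 is 0.97 Å long (bond order 0.80), H8-C3 is 1.11 Å long (0.89), H7-N7 is 1.90 Å long (0.08), B8-H8 is 1.98 Å long (0.06). At 99% of that stretch the path is not yet at its end: the energy there lies 4.1 kcal/mol above the minimum at the product end of the path. The calculation gives a reaction energy of -14.7 kcal/mol in electronic energy between the minima at the two ends of the path at B3LYP-D3(BJ)/def2-SVP in the gas phase.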